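Which end of diazomethane bonds to which carbon of this alkene, and how high is the barrier each way?

Let us begin with what the drawings tell us, before any energy comes in. The dipole is `[CH2:7]=[N+:3]=[N-:5]`. Its carbon, C7, carries two hydrogens and is joined to the central nitrogen N3, which bears a formal positive charge. The terminal nitrogen N5 bears a formal negative charge. The alkene is `CC(C)O[CH:9]=[C:6](C)C`. Its carbon C9 carries one hydrogen and an isopropoxy group, bound through oxygen, and its other carbon, C6, carries two methyl groups.

Each end of the dipole can meet either end of the alkene, and that gives a fork. The first way round is the methyl-bearing carbon at nitrogen path, `[CH2:7]=[N+:3]=[N-:5].CC(C)O[CH:9]=[C:6](C)C>>CC(C)O[C@@H:9]1[CH2:7][N:3]=[N:5][C:6]1(C)C`. Here C7-C9 forms and N5-C6 forms. The second way round is the methyl-bearing carbon at carbon path, `[CH2:7]=[N+:3]=[N-:5].CC(C)O[CH:9]=[C:6](C)C>>CC(C)O[C@H:9]1[N:5]=[N:3][CH2:7][C:6]1(C)C`. Here C7-C6 forms and N5-C9 forms. On both paths, C7-N3 drops to a single bond and C9-C6 drops to a single bond. Both products are rings of five atoms, built from C9, C6, C7, N3 and N5.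

Before any number, take the reasoning from the drawings alone. The forecaster reasoned that the oxygen on C9 would push electron density onto C6. It reasoned, mistakenly, that the frontier orbitals of the alkene would be largest at C6, which in an enol ether holds for the HOMO but not for the LUMO. The forecaster thought that C7 would be the nucleophilic end of the dipole and that N5 would be the electrophilic end. From these premises, the forecaster argued that the large ends should pair up, placing C7 on C6 and N5 on C9. It mistakenly held that the other pairing should put a nucleophilic carbon on a carbon already enriched by the oxygen, though that pairing puts C7 on C9 and the oxygen enriches C6. The forecaster expected that the methyl-bearing carbon at carbon path would have the lower barrier.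

Unless something else is named, an energy here is an electronic energy at ωB97M-V/def2-TZVP on geometries from B3LYP-D3(BJ)/def2-SVP in the gas phase and a barrier is counted from the separated molecules. Concerning the two barriers, the blind forecast that the methyl-bearing carbon at carbon path would have the lower barrier does not hold: the barrier in electronic energy above the separated molecules at ωB97M-V/def2-TZVP//B3LYP-D3(BJ)/def2-SVP in the gas phase on the methyl-bearing carbon at carbon path, 21.6 kcal/mol, and that on the methyl-bearing carbon at nitrogen path, 21.2 kcal/mol, are about the same. Put as a gap, the barrier in electronic energy above the separated molecules at ωB97M-V/def2-TZVP//B3LYP-D3(BJ)/def2-SVP in the gas phase of the methyl-bearing carbon at nitrogen path and that of the methyl-bearing carbon at carbon path lie 0.4 kcal/mol apart, which counts as about the same. The methyl-bearing carbon at nitrogen path and the methyl-bearing carbon at carbon path lie too close to name a winner.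

Now let us look at the two transition states themselves. A word on terms comes here: charges are IAO charges and bond orders are Wiberg bond orders in the IAO basis, at B3LYP-D3(BJ)/def2-SVP. As for the position along each path, the transition state is early in both paths. Turning to the forming bonds, the two paths are about the same in the mean share of their change in bond order that the two forming bonds have made, the charge on C7 and the synchronicity, all at the transition state.

The terminal nitrogen is the place to look next: the charge on N5 at the transition state of the methyl-bearing carbon at carbon path, -0.15 e, is more negative than that at the transition state of the methyl-bearing carbon at nitrogen path, -0.12 e. At the two alkene carbons, the methyl-bearing carbon at carbon path has -0.01 e on C6 at the transition state of the methyl-bearing carbon at carbon path and 0.02 e on C9. The methyl-bearing carbon at nitrogen path has 0.03 e on C9 at the transition state of the methyl-bearing carbon at nitrogen path and -0.02 e on C6.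

Now for the two ring products: the reaction energy in electronic energy between the separate, relaxed molecules of the two sides at ωB97M-V/def2-TZVP//B3LYP-D3(BJ)/def2-SVP in the gas phase on the methyl-bearing carbon at carbon path, -37.4 kcal/mol, and that on the methyl-bearing carbon at nitrogen path, -37.3 kcal/mol, are about the same. Finally, with the method that supplied the geometries, the barrier in electronic energy above the separated molecules at B3LYP-D3(BJ)/def2-SVP in the gas phase on the methyl-bearing carbon at carbon path, 17.4 kcal/mol, and that on the methyl-bearing carbon at nitrogen path, 17.8 kcal/mol, are about the same.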